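I read the drawings before anything else. The methyl member is `C[c:6]1[nH]n[c:7]([OH:8])[cH:2]1>>C[C+:6]1NN=[C:7]([O-:8])[CH2:2]1`. The hydrogen member is `n1[nH][cH:6][cH:2][c:7]1[OH:8]>>N1=[C:7]([O-:8])[CH2:2][CH+:6]N1`. In both reactants O8 sits on C7 and carries H8. C7 is bonded to C2, and C2 is bonded to C6. C2 bears one hydrogen in the reactant and two in the product. I commit to the bookkeeping: O8-H8 breaks and C2-H8 forms. The reacting atoms C2, C7, O8 and H8 make a ring of four atoms at the saddle point. The product is drawn with a negative formal charge on O8 and a positive one on C6.

Now the one change. It is the group on C6: a methyl group in `C[c:6]1[cH:2][c:7]([OH:8])n[nH]1`, a hydrogen in `[OH:8][c:7]1[cH:2][cH:6][nH]n1`. C6 itself takes no new bond and gives none up. It is next to C2, the carbon that receives H8.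

What would one expect from that? The forecaster reasoned that the transition state should carry much of the charge separation drawn in the product. It reasoned that whatever stabilises the product should also help at the saddle point. The forecaster argued that a methyl group on the carbon drawn as a cation would donate to it and spread its charge. In the forecaster's view the methyl group would do only a mild job in the reactant, so its benefit should show up at the saddle point and in the product. The methyl member was expected to have the clearly lower barrier, with a gap that should be a fraction of what a methyl group gives a full cation.

I need energies now, and a convention for them: what follows is electronic energy at ωB97X-D3/def2-TZVP in the gas phase wherever nothing else is named, with each barrier counted from the reactant as the data set optimised it. The energies at ωB97X-D3/def2-TZVP are those of the data set of Grambow, Pattanaik and Green; the set checked for each saddle point that the motion of the imaginary mode fits the bonds that change and reports no path followed down from any of them; bond orders, charges and any energy named at B3LYP-D3(BJ)/def2-SVP are ours, on the data set's geometries.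

For the two barriers the calculation gives this result: the barrier in electronic energy at ωB97X-D3/def2-TZVP in the gas phase (above the reactant as the data set optimised it) of the methyl member lies 2.0 kcal/mol below that of the hydrogen member. On which member it is: the blind forecast that the methyl member would have the lower barrier holds: the barrier in electronic energy at ωB97X-D3/def2-TZVP in the gas phase (above the reactant as the data set optimised it) for the hydrogen member, 80.8 kcal/mol, is higher than that for the methyl member, 78.8 kcal/mol. On the size of the gap: the blind forecast of 4.0 kcal/mol for the gap by which the methyl member would lie below the other, both barriers taken in electronic energy at ωB97X-D3/def2-TZVP in the gas phase (above the reactant as the data set optimised it), came out 2.0 kcal/mol too large, which counts as a hit.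

Next I look at the two saddle points. One note on terms: bond orders are Wiberg bond orders in the IAO basis, at B3LYP-D3(BJ)/def2-SVP on the data set's geometries. The two bonds to H8 come up, and the calculation finds that the two members are about the same in the C2-H8 distance, the O8-H8 distance, the mean share of their change in bond order that the two forming and breaking bonds have made and the synchronicity, all at the transition state. For the hydrogen member alone, O8-H8 is further along than C2-H8 at the transition state of the hydrogen member. On position, the transition state is central in both members.

One quantity remains, the energy of the product side, and there the calculation finds that the reaction energy in electronic energy at ωB97X-D3/def2-TZVP in the gas phase (between the two sides as the data set optimised them) for the methyl member, 23.2 kcal/mol, is lower than that for the hydrogen member, 25.2 kcal/mol.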